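One reactant, `FC(F)[C:1]#[N+:3][S-:2]`, holds C1, N3 and S2 in a row. A difluoromethyl group sits on C1, and a triple bond joins C1 to N3. N3 carries the positive formal charge, and S2, bonded to N3, carries the negative one. The other reactant, `CCN(C)[C:9]#[N:6]`, has a nitrogen bearing an ethyl and a methyl group attached to C9, and a triple bond joins C9 to N6. N6 is the terminal atom of that molecule and bears no group.

The product as drawn is `CCN(C)[c:9]1[s:2][n:3][c:1](C(F)F)[n:6]1`. Its atoms C9, S2, N3, C1 and N6 stand in one ring, in that order, with N6 bonded back to C9. The difluoromethyl group stays on C1, and the nitrogen with its ethyl and methyl groups stays on C9.

The step drawn here, read from left to right, is a 1,3-dipolar cycloaddition of a nitrile sulfide to a nitrile.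

Two bonds form. C1-N6 links the carbon bearing the difluoromethyl group to the terminal nitrogen of the other reactant. S2-C9 links the sulfur to the carbon bearing the substituted nitrogen. C1-N3 and N6-C9 are triple bonds on the left of the drawing and ring bonds on the right.

For the numbers that follow, energies are given in electronic energy at B3LYP-D3(BJ)/def2-SVP in the gas phase, unless something else is named, and a barrier is counted from the complex of the two partners. Throughout, by bond order is meant the Wiberg bond order in the IAO basis.

Where on the path does the transition state lie? The transition state lies at 23% of the stretch of the path in which the bonds change. The atoms to watch there are C1 and N6, and S2 and C9. At 23% of the stretch of the path in which the bonds change the electronic energy at B3LYP-D3(BJ)/def2-SVP in the gas phase is 12.1 kcal/mol above the complex of the two partners, with C1-N6 at 1.90 Å (bond order 0.39), S2-C9 at 3.10 Å (0.13).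

How high is the barrier at that point? The calculation finds a barrier in electronic energy above the complex of the two partners at B3LYP-D3(BJ)/def2-SVP in the gas phase that comes to 12.1 kcal/mol. Beside it stands a barrier in electronic energy above the complex of the two partners at ωB97M-V/def2-TZVP//B3LYP-D3(BJ)/def2-SVP in the gas phase that comes to 14.1 kcal/mol.

How far have the two forming bonds come at the transition state? The two forming bonds have made 21% of their change in bond order at the transition state, on average: by that measure (under 40% early, over 60% late) it is early; where it lies on the way, in per cent of the stretch, is another measure.

The path has a single stage. Do C1-N6 and S2-C9 change together or one after the other? Along the path S2-C9 lags behind C1-N6. C1-N6 is half changed at 33% of the stretch of the path in which the bonds change, and S2-C9 is half changed at 65% of that stretch.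

The descent from the transition state brings C1-N6 and S2-C9 up once more. At 74% of the stretch of the path in which the bonds change the electronic energy at B3LYP-D3(BJ)/def2-SVP in the gas phase is 20.0 kcal/mol below the complex of the two partners, with C1-N6 at 1.40 Å (bond order 1.11), S2-C9 at 2.33 Å (0.67). At 74% of that stretch the path is not yet at its end: the energy there lies 34.1 kcal/mol above the minimum at the product end of the path. The calculation gives a -54.1 kcal/mol reaction energy in electronic energy between the minima at the two ends of the path at B3LYP-D3(BJ)/def2-SVP in the gas phase.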